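`C[N-:6][N+:2]#[C:4]C(F)(F)F.C/[CH:1]=[CH:8]/C>>C[N:6]1[N:2]=[C:4](C(F)(F)F)[C@@H:1](C)[C@@H:8]1C`

`C[N-:6][N+:2]#[C:4]C(F)(F)F.CS(=O)(=O)/[CH:1]=[CH:8]/C>>CS(=O)(=O)[C@@H:1]1[C:4](C(F)(F)F)=[N:2][N:6](C)[C@H:8]1C`

Read from left to right, both reactions drawn here are of one class: each is a 1,3-dipolar cycloaddition of a nitrile imine to an alkene.

The methyl member and the methylsulfonyl member differ in one group, the substituent on C1 of the alkene: a methyl group in the methyl member, and a methylsulfonyl group, bound through its sulfur atom, in the methylsulfonyl member. C1 is one end of a new bond, and the changed group stands directly on that atom. The second alkene carbon, C8, carries a methyl group in both members, and each alkene is drawn trans. The nitrile imine is the same molecule in both reactions, a chain of the heavy atoms N6, N2 and C4. N6 bears a methyl group and the formal negative charge, N2 bears the formal positive charge, and C4, triply bonded to N2 as drawn, bears the trifluoromethyl group. Two bonds form in each reaction, C4-C1 and N6-C8, and as drawn no bond breaks. C1-C8 drops to a single bond, and C4-N2 is drawn as a double bond in the product. Each product is a neutral five-membered ring of N6, N2, C4, C1 and C8, with its two nitrogen atoms adjacent. C1 and C8 are saturated ring carbons, each with one hydrogen, and both are drawn as stereocentres. The methyl or methylsulfonyl group stays on C1 in the ring.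

For either member a barrier is the height above the separated molecules; every barrier below is an electronic energy in the gas phase; both levels are asked on one set of geometries, optimised at B3LYP-D3(BJ)/def2-SVP; two barriers that lie 1.0 kcal/mol or less apart count as too close to call.

For the methyl member the barrier at M06-2X/def2-TZVP is 9.0 kcal/mol, for the methylsulfonyl member it is 3.7 kcal/mol, a gap of 5.3 kcal/mol with the methylsulfonyl member as the lower.

At ωB97M-V/def2-TZVP the calculation gives 7.3 kcal/mol for the methyl member and 2.2 kcal/mol for the methylsulfonyl member; the gap is 5.1 kcal/mol, and the lower barrier is the methylsulfonyl member's.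

With the change of level the methyl member's barrier moves by -1.7 kcal/mol and the methylsulfonyl member's by -1.5 kcal/mol; the gap, the methylsulfonyl member's barrier less the methyl member's, goes from -5.3 kcal/mol to -5.1 kcal/mol: a move of 0.2 kcal/mol.

Across 115 counted pairs of 134 reactions in this class, barriers move by 1.4 kcal/mol in the median, gaps by 0.2 kcal/mol, each taken without its sign; in eight of ten pairs the gap moves by 0.4 kcal/mol at most; 83 of the pairs have a gap that is called at M06-2X/def2-TZVP: at ωB97M-V/def2-TZVP the order is kept in 81 of these, turned round in none and too close to call in 2; the count holds this pair too.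

With a further pair of the class in view, take the gap at M06-2X/def2-TZVP as the estimate of the gap at ωB97M-V/def2-TZVP, usually to within 0.4 kcal/mol; a single barrier is another matter: its median move, 1.4 kcal/mol, is at least twice the gap's, 0.2 kcal/mol; these numbers leave aside how near either level comes to the truth.

This pair's gap moves by 0.2 kcal/mol, within the 0.4 kcal/mol that eight of ten keep; the pair's order holds: the methylsulfonyl member has the lower barrier at M06-2X/def2-TZVP and at ωB97M-V/def2-TZVP.

How often such an estimate holds was counted on some computed cases of the class; for further cases it may hold less often.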